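The forecaster had the two structures, the bonds that change, the level and the medium in view, and none of the calculation's numbers. The step as drawn is `CO[B:8](OC)[CH2:2][CH:1]=[CH2:7].c1coc([CH:6]=[O:4])n1>>CO[B:8](OC)[O:4][C@H:6](c1ncco1)[CH2:7][CH:1]=[CH2:2]`. As drawn, from left to right, this step is an allylboration of an aldehyde. Partner A is `[CH2:7]=[CH:1][CH2:2][B:8](OC)OC`, which bears C1, C2, C7 and B8, and partner B is `[O:4]=[CH:6]c1ncco1`, which bears O4 and C6. Partner A carries two methoxy groups on B8, and partner B carries an oxazole ring on C6. Two bonds form, C7-C6 and B8-O4, and one breaks, C2-B8. As drawn, C1-C2 rises to a double bond, while C7-C1 and O4-C6 each drop to a single bond. The transition state is a chair, a ring of six atoms: B8, O4, C6, C7, C1 and C2.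

The forecaster pictured boron coordinating O4 and C7 attacking C6 in one closed ring. The forecaster reasoned that the two methoxy groups would weaken the binding of O4 and raise the barrier somewhat. It thought that the oxazole ring would draw density from C6 and lower the barrier. The unsubstituted allyl unit should add no penalty at C7. The forecaster reasoned that these effects would settle on one barrier counted from a precomplex of the partners. The forecaster expected the B8-O4 contact to be close to a full bond, and that C7-C6 would still be long. The forecaster judged the transition state to lie early because the new carbon-carbon bond would only be starting to form and the double bond would have hardly moved.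

Energies come in here. Energies are given in electronic energy at ωB97M-V/def2-TZVP//B3LYP-D3(BJ)/def2-SVP in the gas phase, unless something else is named, and a barrier is counted from the complex of the two partners. The calculation gives a barrier of 11.8 kcal/mol in electronic energy above the complex of the two partners at ωB97M-V/def2-TZVP//B3LYP-D3(BJ)/def2-SVP in the gas phase. The blind forecast of 15.5 kcal/mol for the barrier in electronic energy above the complex of the two partners at ωB97M-V/def2-TZVP//B3LYP-D3(BJ)/def2-SVP in the gas phase lies 3.7 kcal/mol over the calculated value.

That climb can be taken apart. Deformation costs 34.7 kcal/mol of electronic energy to distort partner A into its transition-state shape at B3LYP-D3(BJ)/def2-SVP in the gas phase. For the other molecule the bill is 6.9 kcal/mol of electronic energy to distort partner B into its transition-state shape at B3LYP-D3(BJ)/def2-SVP in the gas phase. Opposite these stands an electronic interaction energy of -43.4 kcal/mol between the two distorted partners at the transition state at B3LYP-D3(BJ)/def2-SVP in the gas phase. On the orbitals, the gap from the HOMO of partner B to the LUMO of partner A at B3LYP-D3(BJ)/def2-SVP, 8.3 eV, is larger than the gap from the HOMO of partner A to the LUMO of partner B at B3LYP-D3(BJ)/def2-SVP, 4.3 eV. The step as a whole comes with a reaction energy of -38.1 kcal/mol in electronic energy between the minima at the two ends of the path at ωB97M-V/def2-TZVP//B3LYP-D3(BJ)/def2-SVP in the gas phase.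

Now the geometry. The carbon-carbon contact runs to a C7-C6 distance of 1.54 Å at the product end of the path and passes through a C7-C6 distance of 2.32 Å at the transition state. The forecast of 2.25 Å for C7-C6 is 0.07 Å shorter than the calculated value and counts as a hit. Boron and oxygen reach a B8-O4 distance of 1.37 Å at the product end of the path, and the optimised geometry has a B8-O4 distance of 1.58 Å at the transition state. The forecast of 1.68 Å for B8-O4 is 0.10 Å longer than the calculated value and counts as a hit. On the boron-carbon bond the computed path has a C2-B8 distance of 1.59 Å at the reactant end of the path and a C2-B8 distance of 1.74 Å at the transition state.

Lengths give way to bond orders, and the charges are IAO charges and the bond orders are of Wiberg's kind, in the IAO basis, at B3LYP-D3(BJ)/def2-SVP. The three bonds that form or break show a C7-C6 bond order of 0.28 at the transition state, a B8-O4 bond order of 0.65 and a C2-B8 bond order of 0.68. In the remaining bonds of the ring the optimised structure has a C1-C2 bond order of 1.21, a C7-C1 bond order of 1.59 and an O4-C6 bond order of 1.42. C7-C6 has made 27% of its change in bond order, and B8-O4 has made 58% of its change in bond order. Likewise, C2-B8 has made 28% of its change in bond order. B8-O4 is further along than C7-C6 at the transition state, and along the path B8-O4 changes before C2-B8. Along the path the bonds change in one stage, and the computed path has a synchronicity of 0.73 at the transition state. On average the three forming and breaking bonds stand at 38% of their change in bond order at the transition state. The blind forecast that the transition state would be early holds: this is an early transition state.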